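Student: When this diazo ketone meets the enol ether, what happens to the bonds along the way, and how high is the hill?

Let us begin at the reactant end, where the two molecules lie side by side as a complex and every bond is still as drawn. One partner is `CC(=O)[CH:7]=[N+:4]=[N-:6]`. Its carbon C7 carries the acetyl group and a hydrogen, and it is joined to N4, which bears the formal positive charge; N4 in turn is joined to the terminal N6, which bears the formal negative charge. The other partner is `CO[C:9](C)=[CH2:5]`. Here C5 is the methylene end of the double bond, and C9 is the end that holds both the methoxy group and a methyl group.

Now look at the product, `CO[C@:9]1(C)[N:6]=[N:4][C@H:7](C(C)=O)[CH2:5]1`. It contains a ring of five atoms: C9, N6, N4, C7 and C5. To get there, two new bonds are needed. C7-C5 forms, joining the diazo carbon to the methylene end. N6-C9 forms, joining the terminal nitrogen to the carbon with the methoxy group. Inside the partners, C7-N4 drops to a single bond and C5-C9 drops to a single bond, while the formal charges on the two nitrogens vanish. The whole change is `CC(=O)[CH:7]=[N+:4]=[N-:6].CO[C:9](C)=[CH2:5]>>CO[C@:9]1(C)[N:6]=[N:4][C@H:7](C(C)=O)[CH2:5]1`.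

That leaves questions which the drawings cannot settle. Does the path run through an intermediate? Where on the path does the transition state lie? How long are the two new bonds on the way up, and how long at the end? How high is the barrier?

Two conventions are needed for what comes next. On energies, what follows is electronic energy at B3LYP-D3(BJ)/def2-SVP in the gas phase wherever nothing else is named, with each barrier counted from the complex of the two partners. On bonding, the bond orders are of Wiberg's kind, in the IAO basis.

On the course of the path, the path runs in one stage. At the saddle point the reacting atoms form a ring of five atoms, with the carbonyl of the acetyl group turned s-trans to the C7-N4 bond.

Walk up the hill and stop on the slope to look at the two contacts that are closing the ring. 25% into the stretch of the path in which the bonds change, the electronic energy at B3LYP-D3(BJ)/def2-SVP in the gas phase stands at 20.8 kcal/mol above the complex of the two partners; C7-C5 is 2.32 Å long (bond order 0.23), N6-C9 is 2.37 Å long (0.18).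

Where is the top? In the calculation, the transition state comes at 36% of the stretch of the path in which the bonds change, and judged by how far the bond changes have come, the transition state is early. The height of that top comes out as a barrier of 22.3 kcal/mol in electronic energy above the complex of the two partners at B3LYP-D3(BJ)/def2-SVP in the gas phase. A single-point energy on the same geometry yields a barrier of 24.9 kcal/mol in electronic energy above the complex of the two partners at ωB97M-V/def2-TZVP//B3LYP-D3(BJ)/def2-SVP in the gas phase.

You will also want a marker for each new bond on its own. For the carbon-carbon contact, C7-C5 reaches half of its change at 43% of the stretch of the path in which the bonds change. For the nitrogen-carbon contact, N6-C9 reaches half of its change at 51% of that stretch.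

Finally, go to the product end and look once more at the same two distances, now ring bonds of the drawn product. 99% into the stretch of the path in which the bonds change, the electronic energy at B3LYP-D3(BJ)/def2-SVP in the gas phase stands at 14.9 kcal/mol below the complex of the two partners; C7-C5 is 1.56 Å long (bond order 0.96), N6-C9 is 1.66 Å long (0.83).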